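At the reactant end of the path, before any bond has started to change, the molecule is one open chain of six carbons with an oxygen on its terminal carbon. The reaction, with its atoms labelled, is `O=[C:5]=[CH:2]/[CH:7]=[C:9](/c1cccc(Cl)c1)[CH:6]=[CH2:1]>>O=[C:5]1[CH2:1][CH:6]=[C:9](c2cccc(Cl)c2)[CH:7]=[CH:2]1`. As drawn, from left to right, this step is a six-electron ring closure of a dienylketene to a cyclohexa-2,4-dienone.

Walk along the chain from the oxygen. C5 carries the oxygen through a double bond and is doubly bonded to C2 as well, and that pair of double bonds is the ketene unit. C5 carries no hydrogen. C2 carries one hydrogen and is joined to C7 by a single bond. C7 carries one hydrogen and is doubly bonded to C9. C9 has no hydrogen: it carries a phenyl ring with a chlorine at the meta position, and it is joined by a single bond to C6. C6 carries one hydrogen and is doubly bonded to C1, the methylene end of the chain, with its two hydrogens.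

So the two ends of the chain are the atoms that meet: the ketene carbon C5 and the methylene carbon C1. Both neighbours of this pair, C2 and C6, carry hydrogen alone. The chlorophenyl group stands on C9, which is bonded to neither C5 nor C1 and is next to neither of them.

One new bond forms in this step, C5-C1, and that closes the ring. Nothing breaks outright, and no hydrogen moves from one atom to another. The other five bonds on the list change order around the chain. C5-C2 drops to a single bond, C7-C9 drops to a single bond, and C6-C1 drops to a single bond. C2-C7 rises to a double bond, and C9-C6 rises to a double bond.

The product is a six-membered ring of carbons, running C5, C1, C6, C9, C7, C2 and back to C5. C5 is now a ketone carbon, still holding its oxygen. C1 is a ring methylene between C5 and C6. The chlorophenyl group still stands on C9, now doubly bonded to C6.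

At B3LYP-D3(BJ)/def2-SVP in the gas phase: electronic energies, counted from the minimum at the reactant end of the path; a bond's progress is the share made of its change in Wiberg bond order between the path's two ends. This step's barrier is 6.8 kcal/mol and its reaction energy -28.2 kcal/mol. At the saddle point C5-C1 measures 2.20 Å (bond order 0.28). The forming bond has come 28% of its way at the saddle point; the 94 steps of its class computed alike show a median of 28%, eight of ten between 25% and 29%: this step lies at that median. Of these steps the half with a reaction energy of -28.2 kcal/mol or under has its saddle points at a median of 27%, the other half at 28%: in this class the two halves do not part clearly; this step is of the more downhill half. Three classes computed alike, in the order of their median reaction energies, each with that median and with the median of how far the bonds have come at its saddle points: 145 steps of the kind a 1,3-dipolar cycloaddition of an azide to an alkyne: -66.6 kcal/mol, 22%; this step's own class, 94 steps: -28.2 kcal/mol, 28%; 210 steps of the kind a Diels-Alder reaction of an azine with an alkene: -7.0 kcal/mol, 42%. At the more reliable ωB97M-V/def2-TZVP the median reaction energy for the Diels-Alder reaction of an azine with an alkene would be about -13 kcal/mol in place of -7.0 kcal/mol.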